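Two bonds have to be made in `Clc1ccccc1-[c:1]1[n:7][n:6][cH:10][n:2][n:11]1.C[C:9]#[CH:3]>>C[C:9]1=[CH:3][C@@H:10]2[N:6]=[N:7][C@@:1]1(c1ccccc1Cl)[N:11]=[N:2]2`: C1-C9 and C10-C3. As drawn, nothing breaks outright. I read the rest off the structures. The six-membered ring runs C1, N7, N6, C10, N2, N11. C1 carries the chlorophenyl group, C10 a hydrogen. The alkyne has its methyl group on C9 and a hydrogen on C3. So C9 goes to C1 and C3 goes to C10. C1-N7, C1-N11, N6-C10 and N2-C10 drop to single bonds. N7-N6 and N11-N2 rise to double bonds. C9-C3 drops to a double bond. C1 and C10 are then joined by three bridges of two atoms each. As drawn, from left to right, this step is a Diels-Alder reaction of an azine with an alkyne.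

The saddle point and the minima on both sides were optimised at B3LYP-D3(BJ)/def2-SVP. Every other level is a single point on those geometries. I have three questions now. What does each other level do to the barrier? How high is the barrier at each one? What becomes of the reaction energy? Energies are given in electronic energy at B3LYP-D3(BJ)/def2-SVP in the gas phase and a barrier is counted from the separated molecules, unless something else is named.

Shifts first. Three of the other levels share one name and differ in basis set; one stands apart. I take that one to begin with. In electronic energy in the gas phase, the change from B3LYP-D3(BJ)/def2-SVP to M06-2X/6-311+G(d,p)//B3LYP-D3(BJ)/def2-SVP raises the barrier, counted from the separated molecules, by 3.6 kcal/mol. Now the three that share a name, one basis set after another. In electronic energy in the gas phase, the change from B3LYP-D3(BJ)/def2-SVP to ωB97X-D/def2-SVP//B3LYP-D3(BJ)/def2-SVP raises the barrier, counted from the separated molecules, by 4.2 kcal/mol. Next, in electronic energy in the gas phase, the change from B3LYP-D3(BJ)/def2-SVP to ωB97X-D/6-311+G(d,p)//B3LYP-D3(BJ)/def2-SVP raises the barrier, counted from the separated molecules, by 5.9 kcal/mol. And then, in electronic energy in the gas phase, the change from B3LYP-D3(BJ)/def2-SVP to ωB97X-D/def2-TZVP//B3LYP-D3(BJ)/def2-SVP raises the barrier, counted from the separated molecules, by 7.9 kcal/mol.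

Now the barriers themselves, in the same order. I start from the geometry's own level. The calculation gives a barrier that comes to 10.6 kcal/mol above the separated molecules, in electronic energy at B3LYP-D3(BJ)/def2-SVP in the gas phase. Beside it I write a barrier that comes to 14.2 kcal/mol above the separated molecules, in electronic energy at M06-2X/6-311+G(d,p)//B3LYP-D3(BJ)/def2-SVP in the gas phase. Next I note a barrier that comes to 14.8 kcal/mol above the separated molecules, in electronic energy at ωB97X-D/def2-SVP//B3LYP-D3(BJ)/def2-SVP in the gas phase. After that comes a barrier that comes to 16.5 kcal/mol above the separated molecules, in electronic energy at ωB97X-D/6-311+G(d,p)//B3LYP-D3(BJ)/def2-SVP in the gas phase. My last entry here is a barrier that comes to 18.5 kcal/mol above the separated molecules, in electronic energy at ωB97X-D/def2-TZVP//B3LYP-D3(BJ)/def2-SVP in the gas phase.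

That leaves the two ends of the path, and I keep the same order. I begin with a reaction energy that comes to -40.4 kcal/mol between the separate, relaxed molecules of the two sides, in electronic energy at B3LYP-D3(BJ)/def2-SVP in the gas phase. Beside it stands a reaction energy that comes to -39.5 kcal/mol between the separate, relaxed molecules of the two sides, in electronic energy at M06-2X/6-311+G(d,p)//B3LYP-D3(BJ)/def2-SVP in the gas phase. Next I note a reaction energy that comes to -42.6 kcal/mol between the separate, relaxed molecules of the two sides, in electronic energy at ωB97X-D/def2-SVP//B3LYP-D3(BJ)/def2-SVP in the gas phase. After that comes a reaction energy that comes to -39.8 kcal/mol between the separate, relaxed molecules of the two sides, in electronic energy at ωB97X-D/6-311+G(d,p)//B3LYP-D3(BJ)/def2-SVP in the gas phase. I close with a reaction energy that comes to -37.5 kcal/mol between the separate, relaxed molecules of the two sides, in electronic energy at ωB97X-D/def2-TZVP//B3LYP-D3(BJ)/def2-SVP in the gas phase.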